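`CC(=O)OC[C:8]1=[CH:7][O:9][C:1]1(C)C`

Which bonds have to be made and broken among C1, O9, C7 and C8 in `CC(=O)OC[C:8]1=[CH:7][O:9][C:1]1(C)C>>CC(=O)OC[C:8]([CH:7]=[O:9])=[C:1](C)C`? As drawn, from left to right, this step is a four-electron ring opening of a 2H-oxete.

O9-C1 is the one bond that breaks. Between atoms already joined, O9-C7 rises to a double bond, C8-C1 rises to a double bond, and C7-C8 drops to a single bond.

The reactant is a four-membered ring of three carbons and one oxygen, with one carbon-carbon double bond inside the ring. The product is an open-chain aldehyde with a carbon-carbon double bond right next to the aldehyde group. In that product, O9 is the aldehyde oxygen and C7 is the aldehyde carbon, attached to C8.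

At the reacting atoms, the drawing shows three different substituents. C1, the ring carbon that gives up its bond to oxygen, carries two methyl groups, and these end up as the pair of methyls on one end of the new double bond. C8 carries a methylene group that leads through oxygen to an acetate ester, and on the product side C8 is the other end of that double bond. C7 carries one hydrogen, which becomes the aldehyde hydrogen.

In this class one molecule becomes another; the geometries, the harmonic frequencies and the energies all come from one level, B3LYP-D3(BJ)/def2-SVP in the gas phase; the two reaction energies told here are taken between the reactant and the product, each at its lowest located minimum, as the product side's energy less the reactant side's; free energies are for ideal gases at 298.15 K, each species at 1 atm. The correction of this step is -1.9 kcal/mol: its reaction energy is -21.5 kcal/mol in electronic energy and -23.4 kcal/mol in free energy. -1.7 kcal/mol is the entropy term by itself: with the count of molecules unchanged, translation carries over and rotation nearly so; beside the entropy term stands -0.2 kcal/mol of zero-point energy and thermal enthalpy. Class aside, over 14,077 computed steps in which one molecule becomes another, none larger than 26 non-hydrogen atoms, the middle one of the corrections is 0.0 kcal/mol; four in five stay between -1.7 kcal/mol and +2.8 kcal/mol; without a class to go by, the estimate is the electronic reaction energy itself, give or take 2.8 kcal/mol. In this one class 319 steps are counted: median correction -1.3 kcal/mol, four fifths of them between -2.0 kcal/mol and -0.7 kcal/mol; this step's own correction lies inside that range. For a further step of the class: take 1.3 kcal/mol off its electronic reaction energy to obtain the one in free energy; margin 0.7 kcal/mol (how far that range reaches from its median); neither margin says how accurate a reaction energy is at this level: each measures the spread of the correction. On this step the coarser rule adds nothing: -21.5 kcal/mol against -23.4 kcal/mol computed, 1.9 kcal/mol apart, inside the coarser rule's margin of 2.8 kcal/mol. By the class's rule the estimate is -21.5 kcal/mol less 1.3 kcal/mol, or -22.8 kcal/mol: a gap of 0.6 kcal/mol to the computed -23.4 kcal/mol, inside that rule's margin of 0.7 kcal/mol; on this step the class's rule is the closer of the two.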